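`C[C:2]1=[CH:7][CH2:4][O:6][S@@:3](=O)[CH2:8]1`

A: Two bonds have to go. C8-S3 breaks and C4-O6 breaks. That frees `O=S=O` from the ring of `C[C:2]1=[CH:7][CH2:4][O:6][S@@:3](=O)[CH2:8]1` and leaves the open chain `C[C:2]([CH:7]=[CH2:4])=[CH2:8]`.

B: And the bonds between them?

A: As drawn, C8-C2 rises to a double bond, and C7-C4 rises to a double bond. C2-C7 drops to a single bond. O6-S3 rises to a double bond as the sulfur keeps its oxygen.

B: The methyl group stands on C2 and is untouched. What shape does the saddle point have?

A: The reacting atoms form a ring of six atoms there, and the calculation labels it exo. The saddle point and the minima on both sides were optimised at B3LYP-D3(BJ)/def2-SVP in the gas phase.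

B: Then state your convention before any energy appears.

A: Gladly: what follows is electronic energy at B3LYP-D3(BJ)/def2-SVP in the gas phase wherever nothing else is named, with each barrier counted from the reactant at its lowest located minimum.

B: How high is the saddle point, and where do the two fragments end up?

A: For the climb the optimisation yields a 21.6 kcal/mol barrier in electronic energy above the reactant at its lowest located minimum at B3LYP-D3(BJ)/def2-SVP in the gas phase. For the two separate products it comes to a reaction energy of 15.4 kcal/mol in electronic energy between the separate, relaxed molecules of the two sides at B3LYP-D3(BJ)/def2-SVP in the gas phase.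

B: How far does the number differ at the other levels? Take the same basis set to begin with.

A: That single point has a 27.4 kcal/mol barrier in electronic energy above the reactant at its lowest located minimum at PBE0-D3(BJ)/def2-SVP//B3LYP-D3(BJ)/def2-SVP in the gas phase. Stated as a shift, in electronic energy in the gas phase, the change from B3LYP-D3(BJ)/def2-SVP to PBE0-D3(BJ)/def2-SVP//B3LYP-D3(BJ)/def2-SVP raises the barrier, counted from the reactant at its lowest located minimum, by 5.8 kcal/mol. Its products stand at a reaction energy of 23.2 kcal/mol in electronic energy between the separate, relaxed molecules of the two sides at PBE0-D3(BJ)/def2-SVP//B3LYP-D3(BJ)/def2-SVP in the gas phase.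

B: Next name?

A: Here the result is a 30.9 kcal/mol barrier in electronic energy above the reactant at its lowest located minimum at M06-2X/6-31G(d)//B3LYP-D3(BJ)/def2-SVP in the gas phase. Against the geometry's own level, in electronic energy in the gas phase, the change from B3LYP-D3(BJ)/def2-SVP to M06-2X/6-31G(d)//B3LYP-D3(BJ)/def2-SVP raises the barrier, counted from the reactant at its lowest located minimum, by 9.3 kcal/mol. The fragments come with a reaction energy of 20.5 kcal/mol in electronic energy between the separate, relaxed molecules of the two sides at M06-2X/6-31G(d)//B3LYP-D3(BJ)/def2-SVP in the gas phase.

B: Two levels remain, alike in the first part of their name. What do they say, one basis set at a time?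

A: One of them has a 26.9 kcal/mol barrier in electronic energy above the reactant at its lowest located minimum at ωB97X-D/6-311+G(d,p)//B3LYP-D3(BJ)/def2-SVP in the gas phase. For the shift, in electronic energy in the gas phase, the change from B3LYP-D3(BJ)/def2-SVP to ωB97X-D/6-311+G(d,p)//B3LYP-D3(BJ)/def2-SVP raises the barrier, counted from the reactant at its lowest located minimum, by 5.3 kcal/mol. The products lie at a reaction energy of 13.2 kcal/mol in electronic energy between the separate, relaxed molecules of the two sides at ωB97X-D/6-311+G(d,p)//B3LYP-D3(BJ)/def2-SVP in the gas phase.

B: And its partner?

A: There we find a 25.2 kcal/mol barrier in electronic energy above the reactant at its lowest located minimum at ωB97X-D/def2-TZVP//B3LYP-D3(BJ)/def2-SVP in the gas phase. As a difference, in electronic energy in the gas phase, the change from B3LYP-D3(BJ)/def2-SVP to ωB97X-D/def2-TZVP//B3LYP-D3(BJ)/def2-SVP raises the barrier, counted from the reactant at its lowest located minimum, by 3.6 kcal/mol.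

B: Its reaction energy?

A: This single point ends on a reaction energy of 7.4 kcal/mol in electronic energy between the separate, relaxed molecules of the two sides at ωB97X-D/def2-TZVP//B3LYP-D3(BJ)/def2-SVP in the gas phase.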